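`[Rh+2:4]<-1<-2<-3<-4([O:6]C(=[O:3])C)(<-[n:2]5c(-c6[cH:5]cccc6)c[nH]c(=O)c5Cc5ccccc5)<-[cH]5[cH]1[cH-]2[cH]4[cH]35`

The cyclopentadienyl ring, the tie from N2 to Rh4 and the benzyl group on the pyrazinone ring all stay put across this step, and we start the board there: `[Rh+2:4]<-1<-2<-3<-4([O:6]C(=[O:3])C)(<-[n:2]5c(-c6[cH:5]cccc6)c[nH]c(=O)c5Cc5ccccc5)<-[cH]5[cH]1[cH-]2[cH]4[cH]35>>[Rh+2:4]<-1<-2<-3<-45(<-[O:6]=C(C)[OH:3])(<-[cH]6[cH]4[cH]3[cH-]1[cH]62)<-[n:2]1c(c([nH]cc1-c1cccc[c:5]51)=O)Cc1ccccc1`. Arrows in the drawing mark atoms through which ligands lend electrons to the metal, and arrows from neighbouring carbons stand together for one side-on hold. The source of the structures and energies is the neural network potential OrbMol v2. At the start Rh4 holds cyclopentadienyl and acetate, and N2 of the pyrazinone ring completes the set. We see the acetate held through O6, with O3 pointing free and the aryl ring hanging from the carbon beside N2. At the start C5 is within reach of Rh4, a contact that is not drawn. The change drawn is a metalation of an aromatic carbon by rhodium, with the proton passed to a bound carboxylate. By the drawing, Rh4-C5 and H5-O3 form, and C5-H5 breaks. Joining Rh4 to C5 builds a five-membered ring through N2 and the aryl ring, and at the finish O6 belongs to acetic acid, with the former H5 sitting on O3. Opening the carboxylate chelate comes before this step and is not in the barrier. The complex carries a single positive charge, and no counterion was included.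

A forecaster was given the drawing, the kind of step and a note on the starting form, and no number at all. It reasoned that a cationic, unsubstituted cyclopentadienyl rhodium centre was fairly electrophilic, lacking the extra donation of a methylated ring, and that this favoured an early, tight contact between Rh4 and C5. With the acetate held through O6, it saw O3 free to reach H5 through a six-membered arrangement, and it took the cost of opening the chelate and bringing in the arene as largely paid already. What remained, it judged, was mostly the stretching of C5-H5 and the turning of the aryl ring towards the plane of the pyrazinone to complete the five-membered metallacycle, which pointed to a modest barrier, with the benzyl group beside N2 adding a little strain without touching the changing bonds. For the product it weighed a strong rhodium-aryl bond against the loss of the anionic acetate donor, found that the two roughly offset each other, and called the step about thermoneutral, perhaps slightly uphill. At the transition state it pictured Rh4 and C5 almost bonded, and C5-H5 clearly stretched, with the hydrogen well on its way to O3.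

Now we put the calculation beside that forecast. OrbMol v2 approximates ωB97M-V/def2-TZVPD, and a small network trained at that level on similar steps corrected the electronic energies. Electronic energies include no zero-point energy, while a hydrogen moves in this step. Gas-phase electronic energy is meant, measured from the starting form. We climb over a barrier that comes to 4.6 kcal/mol. The barrier is that of a single initial conformer. For the barrier the forecast came to 12.0 kcal/mol, 7.4 kcal/mol too high. Counted from the start, the final form is 14.5 kcal/mol lower. The guess for the end minus the start, 1.5 kcal/mol, came out 16.0 kcal/mol too high.

We turn to the atoms that move. Rh4-C5 comes to 2.19 Å at the top, against 2.47 Å at the outset and 2.02 Å at the finish. The guess for Rh4-C5 at the saddle, 2.20 Å, came out 0.01 Å too long. At the outset C5-H5 is 1.09 Å, at the top 1.28 Å. The guess of 1.35 Å for C5-H5 in the transition state turned out 0.07 Å too long. H5-O3 is 1.38 Å at the top and 0.98 Å at the finish, and the angle C5-H5-O3 is 171° at the top. Then we check the atoms around the metal. Rh4-O6 comes to 2.05 Å at the top, against 2.02 Å at the outset and 2.12 Å at the finish; Rh4-N2 measures 2.12 Å at the top, against 2.12 Å at the outset and 2.11 Å at the finish. We finish with the angles at Rh4: the angle O6-Rh4-C5 is 100° at the top, and the angle N2-Rh4-C5 runs from 78° at the top to 80° at the finish.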